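Let us start with what the drawings alone give us. Here is the hydrogen member, `[CH2:6]=[CH:4][CH:1]=[CH2:8].Clc1ccccc1[CH:9]=[O:3]>>Clc1ccccc1[C@H:9]1[CH2:6][CH:4]=[CH:1][CH2:8][O:3]1`, and here is the trifluoromethyl member, `FC(F)(F)/[CH:6]=[CH:4]/[CH:1]=[CH2:8].Clc1ccccc1[CH:9]=[O:3]>>FC(F)(F)[C@@H:6]1[CH:4]=[CH:1][CH2:8][O:3][C@H:9]1c1ccccc1Cl`. The aldehyde `[O:3]=[CH:9]c1ccccc1Cl` is common to both: C9 is its carbonyl carbon, O3 is its oxygen, and C9 carries a phenyl ring with a chlorine on the ring carbon beside the point of attachment. The dienes differ in one place. The diene `[CH2:6]=[CH:4][CH:1]=[CH2:8]` has a methylene end at C6, and the diene `[CH2:8]=[CH:1]/[CH:4]=[CH:6]/C(F)(F)F` has a trifluoromethyl group on C6 in place of one hydrogen. The other end, C8, is a methylene end in both.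

Now we count what has to happen. Two bonds form, C6-C9 and C8-O3, and a ring of six atoms closes, made up of C9, C6, C4, C1, C8 and O3. C9-O3 drops to a single bond, C6-C4 and C1-C8 each drop to a single bond, and C4-C1 rises to a double bond. So the group we changed sits directly on an atom that gains a bond, while C8-O3 has the same atoms and the same neighbours on those atoms in both drawings.

That leaves some open questions. What happens to the barrier when the group goes on? Does the group touch only the bond whose atom carries it, or C8-O3 as well? Where does the charge on the reacting atoms differ? And where does the step end?

For the energies we need a common footing: unless something else is named, barriers are counted from the separated molecules and given in electronic energy, in the gas phase, at ωB97M-V/def2-TZVP//B3LYP-D3(BJ)/def2-SVP. The members are compared by their exo transition states, and the endo ones are left out. Across the pair, from the hydrogen member to the trifluoromethyl member the barrier in electronic energy above the separated molecules at ωB97M-V/def2-TZVP//B3LYP-D3(BJ)/def2-SVP in the gas phase goes up by 2.2 kcal/mol, from 25.3 kcal/mol to 27.5 kcal/mol.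

Now we look at each transition state in turn. The charges are IAO charges and the bond orders are of Wiberg's kind, in the IAO basis, at B3LYP-D3(BJ)/def2-SVP. The group stands on C6. How far has C6-C9 come in each member, and then C8-O3? In the calculation, at the transition state of the hydrogen member, C6-C9 and C8-O3 are about equally far along. Turning to the trifluoromethyl member, C8-O3 and C6-C9 are about equally far along at the transition state of the trifluoromethyl member. Setting the two members next to each other, the two members are about the same in the share of its change in bond order that C6-C9 has made, the share of its change in bond order that C8-O3 has made and the charge on C8, all at the transition state. On the path as a whole, the transition state is central in both members.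

What about the atoms that carry the new bonds? On C6 itself, the charge on C6 at the transition state of the trifluoromethyl member, -0.23 e, is more positive than that at the transition state of the hydrogen member, -0.29 e. At C9, the partner of C6, the charge on C9 at the transition state of the trifluoromethyl member, 0.17 e, is more positive than that at the transition state of the hydrogen member, 0.14 e. At O3, the charge on O3 at the transition state of the trifluoromethyl member, -0.40 e, is more positive than that at the transition state of the hydrogen member, -0.43 e.

And with the ring closed, at the end of the step, the reaction energy in electronic energy between the separate, relaxed molecules of the two sides at ωB97M-V/def2-TZVP//B3LYP-D3(BJ)/def2-SVP in the gas phase for the hydrogen member, -26.5 kcal/mol, is lower than that for the trifluoromethyl member, -25.3 kcal/mol.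

Another pair of barriers goes on the board, from the method that gave the geometries: the barrier in electronic energy above the separated molecules at B3LYP-D3(BJ)/def2-SVP in the gas phase for the trifluoromethyl member, 21.1 kcal/mol, is higher than that for the hydrogen member, 19.8 kcal/mol.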